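Notes to self on one step: `CC(=O)/[CH:5]=[N+:1](/C)[CH2-:9].O=C1OC(=O)[CH:8]=[CH:2]1>>CC(=O)[C@@H:5]1[N:1](C)[CH2:9][C@H:8]2C(=O)OC(=O)[C@@H:2]12`.

The forecaster thought at once of C5, N1 and C9 as one three-atom unit that would close across the double bond C2-C8. The step drawn here, read from left to right, is a 1,3-dipolar cycloaddition of an azomethine ylide to an alkene. Partner A is `[CH2-:9]/[N+:1](C)=[CH:5]\C(C)=O`, which bears N1, C5 and C9, and partner B is `O=C1[CH:2]=[CH:8]C(=O)O1`, which bears C2 and C8.

Reading the drawing: two bonds form, C5-C2 and C9-C8. C5 carries an acetyl group, N1 carries a methyl group, and C9 is a bare methylene end. Partner B has a carbonyl group next to each of C2 and C8, and the two carbonyl groups are joined through a ring oxygen. The product is a bicycle, a five-membered ring with nitrogen in it fused to the five-membered anhydride ring.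

The forecaster reasoned that C9 should carry the bulk of the negative charge (probably a mistake, as in such an ylide that charge lies mainly on C5 and the acetyl oxygen) and should reach in closest. It reasoned that the acetyl group should pull charge away from C5, and that C5 should be the less nucleophilic end, a ranking that is probably mistaken too, as such an enolate-like carbon is usually the more nucleophilic one. The forecaster expected C9-C8 to be the short contact at the saddle point and C5-C2 to be the long, lagging one. The forecaster reasoned that a strongly exothermic step should reach its saddle point early, with both forming bonds still long. The acetyl group should also stabilise partner A, so the forecaster reasoned that a real climb should remain. Partner B was thought to be among the best acceptors, and the forecaster concluded that the saddle point should still lie above the separated molecules.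

On to the calculation. It locates a saddle point with a single imaginary frequency of 252i cm-1, and the path runs in one stage. In shape the transition state is endo, with a carbonyl group turned s-cis to the reacting double bond beside it.

Take the methylene end of the dipole first: the optimised structure has C9-C8 measuring 2.21 Å at the transition state. The forecast of 2.20 Å for C9-C8 was 0.01 Å too short, which counts as a hit. At the acetyl end the structure has C5-C2 measuring 2.53 Å. The forecast of 2.50 Å for C5-C2 was 0.03 Å too short, which counts as a hit. For scale, the path ends with C9-C8 measuring 1.56 Å at the product end of the path and C5-C2 measuring 1.58 Å.

How high does the saddle point stand? Unless the sentence names something else, read every energy as electronic energy at ωB97M-V/def2-TZVP on geometries from B3LYP-D3(BJ)/def2-SVP in the gas phase and every barrier as measured from the separated molecules. The first figure to note is a barrier of 3.1 kcal/mol in electronic energy above the complex of the two partners at ωB97M-V/def2-TZVP//B3LYP-D3(BJ)/def2-SVP in the gas phase. Then comes a barrier of -8.2 kcal/mol in electronic energy above the separated molecules at ωB97M-V/def2-TZVP//B3LYP-D3(BJ)/def2-SVP in the gas phase. The blind forecast of 5.0 kcal/mol for the barrier in electronic energy above the separated molecules at ωB97M-V/def2-TZVP//B3LYP-D3(BJ)/def2-SVP in the gas phase was 13.2 kcal/mol too high. The minus sign means that the saddle point lies below the separated molecules, which first bind to a complex 11.3 kcal/mol below them.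

What do the partners pay to take on that shape? Partner A needs 10.0 kcal/mol of electronic energy to distort partner A into its transition-state shape at B3LYP-D3(BJ)/def2-SVP in the gas phase. Partner B needs 6.3 kcal/mol of electronic energy to distort partner B into its transition-state shape at B3LYP-D3(BJ)/def2-SVP in the gas phase. Against these stands an electronic interaction energy of -29.9 kcal/mol between the two distorted partners at the transition state at B3LYP-D3(BJ)/def2-SVP in the gas phase.

Now for how far the bonds have come. The bond orders are of Wiberg's kind, in the IAO basis and the charges are IAO charges, at B3LYP-D3(BJ)/def2-SVP. The forming bonds stand at C9-C8 with a bond order of 0.35 at the transition state and C5-C2 with a bond order of 0.20. The saddle point also has C2-C8 with a bond order of 1.47 and C9-N1 with a bond order of 1.34. On charge, partner A has given up 0.30 e of charge at the transition state, and partner B has taken up 0.30 e of charge at the transition state. C9-C8 has made 31% of its change in bond order at the transition state, and C5-C2 has made 17% of its change in bond order. On average the two forming bonds stand at 24% of their change in bond order. The blind forecast that the transition state would be early holds: the saddle point is early.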